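The bonds to be made and broken are named by the reaction `[H]/N=[CH:9]/[N:2](N)/[C:1](C)=[N:7]/[H]>>[H]/N=[CH:9]/[NH:7]/[C:1](C)=[N:2]/N`: C9-N7 forms and N2-C9 breaks. This step is classed by the bonds that change in it: a carbon-nitrogen bond forms, a carbon-nitrogen bond breaks, a carbon-nitrogen single bond becomes a double bond and a carbon-nitrogen double bond becomes a single bond; the other members are steps that start from one molecule, taken from two public data sets and computed anew, that share this pattern. The class takes in which changing bonds share an atom and leaves out all else in a structure; in size the members go up to 9 non-hydrogen atoms.

What is the reactant? It is an open chain with no ring, built around N2, a nitrogen with three neighbours: C9, C1 and an amino group. C9 carries one hydrogen and a double bond to an imine nitrogen that bears a hydrogen of its own. C1 carries a methyl group and a double bond to N7, and N7 bears one hydrogen.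

How do the two ends of the new bond stand in the drawing? C9 and N7 are apart, with N2 and C1 between them on the chain.

What moves? The unit made of C9 and its imine nitrogen passes from N2 to N7. At the saddle point the reacting atoms N2, C1, N7 and C9 form a ring of four atoms.

What is new in the product? N7 now bears C9, C1 and its hydrogen. N2-C1 rises to a double bond and C1-N7 drops to a single bond, and N2 keeps the amino group as its one other neighbour.

Barriers from the minimum at the reactant end of the path, in electronic energy, in the gas phase, on geometries optimised at B3LYP-D3(BJ)/def2-SVP. This step's barrier reads 55.8 kcal/mol at M06-2X/def2-TZVP and 54.1 kcal/mol at ωB97M-V/def2-TZVP, a move by -1.7 kcal/mol. Eight of ten of the 83 steps of its class computed alike show a move between -2.7 kcal/mol and -1.2 kcal/mol, with a median of -1.7 kcal/mol: this step lies inside that span. For a next step of this class computed alike, add the class's median to its barrier at M06-2X/def2-TZVP and allow 1.0 kcal/mol either way for the barrier at ωB97M-V/def2-TZVP: eight of ten or more of the counted steps lay inside. For this step the sum of 55.8 kcal/mol and the median is 54.1 kcal/mol; the barrier at ωB97M-V/def2-TZVP is 54.1 kcal/mol, 0.0 kcal/mol away, within the allowance; without the median the distance is 1.7 kcal/mol. This step is one of the 83 steps counted.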